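Reading `[Cl:9][C:4][Cl:1].O=[N+]([O-])c1ccc([C:6]#[C:5]c2ccccc2)cc1>>O=[N+]([O-])c1ccc([C:6]2=[C:5](c3ccccc3)[C@@:4]2([Cl:9])[Cl:1])cc1`, the bonds to make are C4-C6 and C4-C5, and the one to take apart, in part, is the triple bond C6-C5, which drops to a double bond. The step drawn here, read from left to right, is an addition of a singlet carbene to an alkyne (a cyclopropene forms).

The carbene is `[Cl:9][C:4][Cl:1]`, dichlorocarbene: C4 carries Cl9 and Cl1 and nothing else, with no hydrogen and no formal charge. This one carbon is the only atom of the molecule to take on new bonds, and it takes on both of them.

The alkyne is `O=[N+]([O-])c1ccc([C:6]#[C:5]c2ccccc2)cc1`, a diarylalkyne with two different aryl groups. Neither triple-bonded carbon carries a hydrogen. C5 bears an unsubstituted phenyl ring. C6 bears a benzene ring too, and that ring has a nitro group at the position para to C6, drawn with a positive charge on nitrogen and a negative charge on one oxygen, so the molecule as a whole is neutral. The nitro group takes no part in the bonds that change, and neither do the ring carbons of the two aryl groups.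

The product is `O=[N+]([O-])c1ccc([C:6]2=[C:5](c3ccccc3)[C:4]2([Cl:9])[Cl:1])cc1`, and every atom of both molecules ends up in it. What is new is a three-membered ring of C4, C5 and C6. C4 now bears both chlorines and two ring bonds, C5 bears the phenyl ring, C6 bears the nitrophenyl ring, and the double bond C6-C5 lies inside the ring.

The geometries come from B3LYP-D3(BJ)/def2-SVP; the barriers, electronic energies in the gas phase, count from the complex of the two partners. The barriers here count from the complex to which the two molecules first bind: at M06-2X/def2-TZVP it lies 4.1 kcal/mol below them, and from them the barrier would read -1.4 kcal/mol, a negative number. From M06-2X/def2-TZVP to ωB97M-V/def2-TZVP this step's barrier goes from 2.7 kcal/mol to 3.0 kcal/mol: by +0.3 kcal/mol. Its class, 111 steps computed alike, has a median of +0.9 kcal/mol for that change, with eight of ten from +0.4 kcal/mol to +1.6 kcal/mol: this step lies under the lower end of that span. What to allow for on a next step of this class computed alike: 0.7 kcal/mol around the barrier at M06-2X/def2-TZVP with the class's median added, as in eight of ten or more of these steps. On this step itself 2.7 kcal/mol with the median added gives 3.6 kcal/mol, 0.6 kcal/mol from the 3.0 kcal/mol at ωB97M-V/def2-TZVP: within that allowance; that allowance is the span's longer side: a step can lie beyond the nearer end of the span and within the allowance; without the median added the miss is 0.3 kcal/mol; this step is one of the 111 steps counted.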